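Which bonds have to be made and broken in `C[C:1](C)=[CH:7]O.N[CH:2]=[O:6]>>C[C:1]1(C)[O:6][CH:2](N)[CH:7]1O`? C7-C2 and C1-O6 form, while C1-C7 and C2-O6 each drop to a single bond.

The steps classed with this one are steps that start from two molecules, taken from a public data set and computed anew; they share one pattern of bonds with it: a carbon-carbon bond forms, a carbon-oxygen bond forms, a carbon-carbon double bond becomes a single bond and a carbon-oxygen double bond becomes a single bond. The sorting looks at the changing bonds and at which of them share an atom, at nothing beyond in the molecules; the members hold up to 10 non-hydrogen atoms.

What are the two molecules? One, `C[C:1](C)=[CH:7]O`, is an enol: C1 and C7 share the carbon-carbon double bond, C1 carries two methyl groups, and C7 carries a hydroxyl group and one hydrogen. The other, `N[CH:2]=[O:6]`, is formamide: C2 carries an amino group and one hydrogen, and it shares the carbon-oxygen double bond with O6.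

Which atoms take part at the saddle point? The reacting atoms are C1, C7, C2 and O6, and there they form a ring of four atoms.

What is new in the product? `C[C:1]1(C)[O:6][CH:2](N)[CH:7]1O` is a single molecule with a four-membered ring of three carbons and one oxygen, closed by the new bonds C7-C2 and C1-O6. C1 now bears O6 beside its two methyl groups. C2 bears O6 and C7 beside its amino group and hydrogen, and C7 bears C2 beside its hydroxyl group and hydrogen.

Both barriers are electronic energies in the gas phase, counted from the separated molecules, on geometries from B3LYP-D3(BJ)/def2-SVP.

-5.8 kcal/mol: by so much this step's barrier moves from B3LYP/def2-SVP, 57.1 kcal/mol, to B3LYP-D3(BJ)/def2-SVP, 51.3 kcal/mol. That move has a median of -5.7 kcal/mol in its class (193 steps computed alike) and runs from -7.1 kcal/mol to -4.8 kcal/mol in eight of ten: this step lies inside that span. For a next step of this class computed alike, add the class's median to its barrier at B3LYP/def2-SVP and allow 1.4 kcal/mol either way for the barrier at B3LYP-D3(BJ)/def2-SVP: eight of ten or more of the counted steps lay inside. This step's own barriers, 57.1 kcal/mol at B3LYP/def2-SVP and 51.3 kcal/mol at B3LYP-D3(BJ)/def2-SVP, differ by 5.8 kcal/mol; with the median added the sum reads 51.4 kcal/mol and misses by 0.1 kcal/mol: within the allowance. The 193 steps counted include this step.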